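Student: How does the open chain on the left of this reaction become a ring, and what happens along the path?

Tutor: Let us read the drawing together, one atom at a time: `C[C:3]#[N+:6][C-:8](c1cccc(Cl)c1)[CH:2]=[CH2:9]>>C[C:3]1=[N:6][C:8](c2cccc(Cl)c2)=[CH:2][CH2:9]1`. Start at C8. C8 is drawn with a minus sign, and it carries two groups: a chlorophenyl ring and a vinyl group, whose inner carbon is C2 and whose methylene end is C9. Next to C8 stands N6, drawn with a plus sign. N6 is joined by a triple bond to C3, and C3 bears a methyl group. So the chain runs C3, N6, C8, C2, C9, with the methyl group hanging from one end and the methylene group forming the other.

Now look at the right-hand side. The molecule drawn there has a five-membered ring, and it carries neither a plus nor a minus sign. The bond that forms is C3-C9. The drawing shows changes elsewhere as well: C2-C9 drops to a single bond, C8-C2 rises to a double bond, and C3-N6 goes from a triple bond to a double bond. The chlorophenyl ring stays on C8, and the methyl group stays on C3.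

The step drawn here, read from left to right, is a 1,5-electrocyclisation of a C-vinyl nitrile ylide. Along the path the bonds change in one stage.

One convention for our walk along the path: energies are given in electronic energy at B3LYP-D3(BJ)/def2-SVP in the gas phase, unless something else is named, and a barrier is counted from the minimum at the reactant end of the path. Charges are IAO charges and bond orders are Wiberg bond orders in the IAO basis.

Keep your eye on C3 and C9, the two atoms of the new bond: at 25% of the stretch of the path in which the bonds change the electronic energy at B3LYP-D3(BJ)/def2-SVP in the gas phase is 11.2 kcal/mol above the minimum at the reactant end of the path, with C3-C9 at 2.50 Å (bond order 0.24).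

Now you may ask: where does the transition state lie? The transition state lies at 32% of the stretch of the path in which the bonds change.

And how high is the barrier that the path has to cross? The computed climb comes out as an 11.5 kcal/mol barrier in electronic energy above the minimum at the reactant end of the path at B3LYP-D3(BJ)/def2-SVP in the gas phase, beside an 8.9 kcal/mol barrier in electronic energy above the minimum at the reactant end of the path at ωB97M-V/def2-TZVP//B3LYP-D3(BJ)/def2-SVP in the gas phase.

How far has the bond change come at that transition state? Judged by how far the bond change has come at the transition state, 24% (under 40% early, over 60% late), the transition state is early; the per cent of the stretch says where it lies on the way, which is another measure.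

At which point of the stretch is C3-C9 half changed? C3-C9 is half changed at 51% of the stretch of the path in which the bonds change.

Turn again to C3 and C9: at 74% of the stretch of the path in which the bonds change the electronic energy at B3LYP-D3(BJ)/def2-SVP in the gas phase is 8.1 kcal/mol below the minimum at the reactant end of the path, with C3-C9 at 1.95 Å (bond order 0.80).

Mind you, at 74% of that stretch the path is not yet at its end: the energy there lies 34.8 kcal/mol above the minimum at the product end of the path. For the step as drawn, the calculation gives a -42.9 kcal/mol reaction energy in electronic energy between the minima at the two ends of the path at B3LYP-D3(BJ)/def2-SVP in the gas phase. B3LYP-D3(BJ)/def2-SVP puts this step's reaction energy too high: on the same geometries ωB97M-V/def2-TZVP gives -52.1 kcal/mol.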